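Let me look at what is drawn: `Fc1cc(F)cc([C:7]#[N+:2][CH-:1][C:5](C(F)(F)F)=[O:6])c1>>Fc1cc(F)cc(-[c:7]2[o:6][c:5](C(F)(F)F)[cH:1][n:2]2)c1`. I start at the reacting atoms. C7 carries a phenyl ring with two fluorines on it and is joined to N2 by a triple bond. N2 bears a formal plus charge. C1 sits next to N2, with one hydrogen and a formal minus charge. C5 is bonded to C1. It carries a trifluoromethyl group and is double bonded to O6. So the chain runs C7, N2, C1, C5, O6, and its two ends are C7 and O6. In the product those two ends are joined. C7-O6 is the new bond, and a ring closes. The product holds a five-membered ring. C5-O6 drops to a single bond. C1-C5 gains double-bond character. The triple bond C7-N2 drops to a double bond and ends up inside the ring.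

As drawn, from left to right, this step is a ring closure of a C-acyl nitrile ylide to an oxazole.

That settles what happens. Now for what is open. How high is the saddle point on the way there? From which starting point is that height counted? How far does the height move when the level changes on the same geometries? And where does the step end up in energy?

I fix the convention now: here the level is ωB97M-V/def2-TZVP//B3LYP-D3(BJ)/def2-SVP in the gas phase, energies are told in electronic energy and a barrier is measured from the reactant at its lowest located minimum, save where something else is named. The calculation finds a 0.7 kcal/mol barrier at ωB97M-V/def2-TZVP//B3LYP-D3(BJ)/def2-SVP in the gas phase, in electronic energy, above the reactant at its lowest located minimum.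

I go to the other starting point. The path has a minimum at its reactant end, and I treat that as a starting point of its own. Counted from it, the path has a 0.7 kcal/mol barrier at ωB97M-V/def2-TZVP//B3LYP-D3(BJ)/def2-SVP in the gas phase, in electronic energy, above the minimum at the reactant end of the path.

The starting point is done. I turn to the level and leave the structures alone. Five levels go side by side now. The barrier in electronic energy above the reactant at its lowest located minimum in the gas phase, always with the saddle point and the minima on both sides as optimised at B3LYP-D3(BJ)/def2-SVP, comes to 1.3 kcal/mol at B3LYP-D3(BJ)/def2-SVP, 1.6 kcal/mol at M06-2X/6-31G(d), 1.4 kcal/mol at ωB97X-D/def2-SVP, 1.8 kcal/mol at ωB97X-D/def2-TZVP and 0.7 kcal/mol at ωB97M-V/def2-TZVP.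

Three of these levels come with a shift against the geometry's own level. I take them in turn. In electronic energy in the gas phase, the change from B3LYP-D3(BJ)/def2-SVP to M06-2X/6-31G(d)//B3LYP-D3(BJ)/def2-SVP moves the barrier, counted from the reactant at its lowest located minimum, by 0.3 kcal/mol: the two values count as about the same. On to the second. In electronic energy in the gas phase, the change from B3LYP-D3(BJ)/def2-SVP to ωB97X-D/def2-SVP//B3LYP-D3(BJ)/def2-SVP moves the barrier, counted from the reactant at its lowest located minimum, by 0.1 kcal/mol: the two values count as about the same. Now the third. In electronic energy in the gas phase, the change from B3LYP-D3(BJ)/def2-SVP to ωB97X-D/def2-TZVP//B3LYP-D3(BJ)/def2-SVP moves the barrier, counted from the reactant at its lowest located minimum, by 0.5 kcal/mol: the two values count as about the same.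

The levels are done. One question remains: where the step leads.

The step has a -40.0 kcal/mol reaction energy at B3LYP-D3(BJ)/def2-SVP in the gas phase, in electronic energy, between the minima at the two ends of the path.

It also has a -48.5 kcal/mol reaction energy at ωB97M-V/def2-TZVP//B3LYP-D3(BJ)/def2-SVP in the gas phase, in electronic energy, between the minima at the two ends of the path.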